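Let us put the frontier orbitals on the board, once the names are settled: partner A is `[CH2:8]=[N+:5]([O-:6])C1CC1`, which bears N5, O6 and C8, and partner B is `C[C:2]#[C:4]Br`, which bears C2 and C4. The calculation places the HOMO of partner A at -6.1 eV at B3LYP-D3(BJ)/def2-SVP and the LUMO of partner A at -0.7 eV at B3LYP-D3(BJ)/def2-SVP. Beside them we write the HOMO of partner B at -6.9 eV at B3LYP-D3(BJ)/def2-SVP and the LUMO of partner B at 0.3 eV at B3LYP-D3(BJ)/def2-SVP. Which pairing of filled and empty orbital lies closer? One direction shows a gap of 6.4 eV from the HOMO of partner A to the LUMO of partner B at B3LYP-D3(BJ)/def2-SVP, and the other shows a gap of 6.2 eV from the HOMO of partner B to the LUMO of partner A at B3LYP-D3(BJ)/def2-SVP.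

Now the drawn structures. Partner A carries a cyclopropyl group on N5, a formal positive charge on N5 and a formal negative charge on O6. Partner B has a methyl group on C2 and a bromine on C4. To reach the product `C[C:2]1=[C:4](Br)[CH2:8][N:5](C2CC2)[O:6]1`, C8-C4 forms and O6-C2 forms. C8-N5 drops to a single bond, and the triple bond of partner B ends as a double bond inside the new ring. The reacting atoms at the saddle point make a ring of five atoms.

How close have the two ends come there? The optimised structure has C8-C4 at 2.16 Å and O6-C2 at 2.24 Å at the transition state. How far is each new bond toward its final order? A word on definitions: bond orders are Wiberg bond orders in the IAO basis and charges are IAO charges, at B3LYP-D3(BJ)/def2-SVP. By that count C8-C4 has covered 34% of the way to its product bond order at the transition state, and O6-C2 has covered 24% of the way to its product bond order. Where does this point lie between the two ends of the path? We read that this is an early transition state, and the path runs in one stage.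

What does it cost to bend each partner into this shape? For the energies, the level is PBE0-D3(BJ)/def2-SVP//B3LYP-D3(BJ)/def2-SVP in the gas phase and the energies are given in electronic energy, unless something else is named; a barrier is counted from the complex of the two partners. On the bending, the electronic distortion energy of partner B at B3LYP-D3(BJ)/def2-SVP in the gas phase, 11.8 kcal/mol, is larger than that of partner A, 10.4 kcal/mol. Against that cost we set an electronic interaction energy of -14.3 kcal/mol between the two distorted partners at the transition state at B3LYP-D3(BJ)/def2-SVP in the gas phase.

How high is the climb, then? With several functionals side by side, keeping the structures of the saddle point and of the minima on both sides as B3LYP-D3(BJ)/def2-SVP gave them, the barrier in electronic energy above the complex of the two partners in the gas phase is 15.9 kcal/mol at B3LYP-D3(BJ)/def2-SVP, 15.9 kcal/mol at B3LYP/6-31G(d), 17.5 kcal/mol at M06-2X/6-31G(d), 20.3 kcal/mol at M06-2X/def2-TZVP and 14.6 kcal/mol at PBE0-D3(BJ)/def2-SVP. And where does the step end? The computed path closes with a reaction energy in electronic energy between the minima at the two ends of the path at PBE0-D3(BJ)/def2-SVP//B3LYP-D3(BJ)/def2-SVP in the gas phase that comes to -51.4 kcal/mol. For steps of this kind the more reliable ωB97M-V/def2-TZVP puts the reaction energy about 4 kcal/mol higher than PBE0-D3(BJ)/def2-SVP does, which would make it about -47 kcal/mol for this step. ωB97M-V/def2-TZVP also gives this step a barrier of 18.8 kcal/mol.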